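Which bonds change in the step drawn below, what barrier does it have in each of two calculations on one set of geometries, and what carries over to a next step of its class? The answer starts with the groups on the reacting atoms, read off the reaction as drawn: `CCC(=O)[N-:8][N+:9](C)=[CH2:6].c1csc([C:2]#[CH:7])c1>>CCC(=O)[N:8]1[N:9](C)[CH2:6][CH:7]=[C:2]1c1cccs1`. The step drawn here, read from left to right, is a 1,3-dipolar cycloaddition of an azomethine imine to an alkyne. In the azomethine imine, N8 carries a formal negative charge and a propanoyl group, attached through the carbonyl carbon. N8 is bonded to N9, which carries a formal positive charge and a methyl group. N9 is doubly bonded to C6, a methylene end with two hydrogens. The alkyne is terminal: C7 bears one hydrogen, and C2 bears a thiophene ring, attached through the ring carbon next to sulfur. Two bonds form between the molecules. C6-C7 forms between the methylene end and the hydrogen-bearing alkyne carbon, and N8-C2 forms between the acylated nitrogen and the alkyne carbon that bears the thiophene ring. C6-N9 drops to a single bond, and C7-C2, a triple bond in the alkyne, drops to a double bond. The new ring in the product has five atoms, N8, N9, C6, C7 and C2, and both of its nitrogens are neutral. The geometries come from B3LYP-D3(BJ)/def2-SVP; the barriers, electronic energies in the gas phase, count from the separated molecules. The barrier of this step: 5.0 kcal/mol at B3LYP-D3(BJ)/def2-SVP; 8.4 kcal/mol at B3LYP-D3(BJ)/def2-TZVP; the move, +3.4 kcal/mol. The 54 steps of its class computed alike show +3.3 kcal/mol in the median for that change, eight of ten between +2.9 kcal/mol and +4.3 kcal/mol: this step lies inside that span. What carries over to a next step computed alike is the barrier at B3LYP-D3(BJ)/def2-SVP plus the class's median, with an allowance of 1.0 kcal/mol, as an estimate of the barrier at B3LYP-D3(BJ)/def2-TZVP: of the steps counted, eight of ten or more bear that out. 3.4 kcal/mol is this step's miss with nothing added, 0.1 kcal/mol its miss with the median added (5.0 kcal/mol gives 8.3 kcal/mol, against 8.4 kcal/mol at B3LYP-D3(BJ)/def2-TZVP); the second is within the allowance. None of the 54 steps counted is this step.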